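A: Start from the drawing of `Fc1ccc([C:6]([S:8][CH2:2][CH:4]=[CH2:5])=[CH2:7])cc1`. S8 sits between the allyl methylene C2 and the vinyl carbon C6. C6 also carries the fluorophenyl ring and the terminal methylene C7. At the other end of the allyl group, C4 is joined by a double bond to the terminal methylene C5.

B: And the product, `Fc1ccc([C:6](=[S:8])[CH2:7][CH2:5][CH:4]=[CH2:2])cc1`?

A: There C7 and C5 are joined, and S8 has let go of C2. So C7-C5 forms and S8-C2 breaks in the same step. C6-S8 rises to a double bond, as does C2-C4. C7-C6 drops to a single bond, and so does C4-C5.

B: Six reacting atoms, then. What shape do they take at the saddle point?

A: A ring of six atoms, in a boat shape.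

B: How high is the barrier? And which barrier do you mean, counted from where, in what kind of energy?

A: A convention comes before any number: energies are given in electronic energy at ωB97M-V/def2-TZVP//B3LYP-D3(BJ)/def2-SVP in the gas phase, unless something else is named, and a barrier is counted from the reactant at its lowest located minimum. For this rearrangement the calculation finds a barrier in electronic energy above the reactant at its lowest located minimum at ωB97M-V/def2-TZVP//B3LYP-D3(BJ)/def2-SVP in the gas phase that comes to 31.7 kcal/mol.

B: Now walk through the kinds of energy. What does zero-point energy do?

A: With it included, the saddle point stands at a barrier in electronic energy with zero-point energy above the reactant at its lowest located minimum at ωB97M-V/def2-TZVP//B3LYP-D3(BJ)/def2-SVP in the gas phase that comes to 31.4 kcal/mol.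

B: And enthalpy?

A: The thermal terms lead to a barrier in enthalpy above the reactant at its lowest located minimum at ωB97M-V/def2-TZVP//B3LYP-D3(BJ)/def2-SVP in the gas phase that comes to 30.9 kcal/mol.

B: Then free energy.

A: The harmonic treatment yields a barrier in free energy (harmonic, 1 atm) above the reactant at its lowest located minimum at ωB97M-V/def2-TZVP//B3LYP-D3(BJ)/def2-SVP in the gas phase that comes to 32.3 kcal/mol. As for the size of that step, going from electronic energy to free energy (harmonic, 1 atm) at B3LYP-D3(BJ)/def2-SVP in the gas phase moves the barrier, counted from the reactant at its lowest located minimum, by 0.5 kcal/mol, which counts as about the same.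

B: The chain has soft vibrations. What does the correction after Grimme change in the recipe?

A: It places the entropy of each vibration between the harmonic-oscillator value and the free-rotor value, closer to the rotor the softer the vibration, and every other thermal term stays harmonic.

B: And the number?

A: Treated that way, the step has a barrier in free energy (low modes after Grimme, 1 atm) above the reactant at its lowest located minimum at ωB97M-V/def2-TZVP//B3LYP-D3(BJ)/def2-SVP in the gas phase that comes to 32.1 kcal/mol.

B: You counted from the lowest minimum of the reactant. Does the path from the saddle point end there?

A: The path ends in a minimum of its own, and from it the calculation has a barrier in electronic energy above the minimum at the reactant end of the path at ωB97M-V/def2-TZVP//B3LYP-D3(BJ)/def2-SVP in the gas phase that comes to 29.6 kcal/mol.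

B: One item is left, the standard state. What is the harmonic free-energy barrier at the other one?

A: For this step with one reactant molecule, the computed value is a barrier in free energy (harmonic, 1 M) above the reactant at its lowest located minimum at ωB97M-V/def2-TZVP//B3LYP-D3(BJ)/def2-SVP in the gas phase that comes to 32.3 kcal/mol.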